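Let us write the step on the board: `C[C@:2]1(c2ncco2)[CH:1]=[CH:9][O:6]1>>C/[C:2](c1ncco1)=[CH:1]/[CH:9]=[O:6]`. On C2 sit a methyl group and a five-membered ring made of three carbons, a nitrogen and an oxygen. Next to it, C1 and C9 each carry one hydrogen and share a double bond, and O6 bridges C9 and C2. The reactant holds a four-membered ring with one oxygen in it. Going across the arrow, O6-C2 breaks, O6-C9 rises to a double bond, C1-C2 rises to a double bond, and C9-C1 drops to a single bond. As drawn, from left to right, this step is a four-electron ring opening of a 2H-oxete.

How high is the saddle point between these two minima? And when one of us says "the barrier", which number do we mean? We need a convention on the board: unless something else is named, an energy here is an electronic energy at ωB97M-V/def2-TZVP on geometries from B3LYP-D3(BJ)/def2-SVP in the gas phase, and a barrier is counted from the reactant at its lowest located minimum. The calculation gives this step a barrier in electronic energy above the reactant at its lowest located minimum at ωB97M-V/def2-TZVP//B3LYP-D3(BJ)/def2-SVP in the gas phase that comes to 25.5 kcal/mol.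

Now we go through the kinds of energy, one at a time. Bringing in the vibrations at their zero point, we have a barrier in electronic energy with zero-point energy above the reactant at its lowest located minimum at ωB97M-V/def2-TZVP//B3LYP-D3(BJ)/def2-SVP in the gas phase that comes to 23.7 kcal/mol. Enthalpy is the next kind, and there we write a barrier in enthalpy above the reactant at its lowest located minimum at ωB97M-V/def2-TZVP//B3LYP-D3(BJ)/def2-SVP in the gas phase that comes to 23.8 kcal/mol. Free energy comes after that, with a barrier in free energy (harmonic, 1 atm) above the reactant at its lowest located minimum at ωB97M-V/def2-TZVP//B3LYP-D3(BJ)/def2-SVP in the gas phase that comes to 23.8 kcal/mol. The change of standard state gives us a barrier in free energy (harmonic, 1 M) above the reactant at its lowest located minimum at ωB97M-V/def2-TZVP//B3LYP-D3(BJ)/def2-SVP in the gas phase that comes to 23.8 kcal/mol.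

What about the soft vibrations? The treatment of low modes after Grimme gives each vibration an entropy between that of a harmonic oscillator and that of a free rotor, closer to the rotor the softer the vibration, while zero-point energy and enthalpy stay harmonic. With that treatment we write a barrier in free energy (low modes after Grimme, 1 atm) above the reactant at its lowest located minimum at ωB97M-V/def2-TZVP//B3LYP-D3(BJ)/def2-SVP in the gas phase that comes to 23.5 kcal/mol. Its counterpart in the other standard state is a barrier in free energy (low modes after Grimme, 1 M) above the reactant at its lowest located minimum at ωB97M-V/def2-TZVP//B3LYP-D3(BJ)/def2-SVP in the gas phase that comes to 23.5 kcal/mol.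

Next we leave the structures alone and change the method applied to them. With the saddle point and the minima on both sides kept as optimised at B3LYP-D3(BJ)/def2-SVP, the barrier in electronic energy above the reactant at its lowest located minimum in the gas phase comes to 19.6 kcal/mol at B3LYP-D3(BJ)/def2-SVP, 19.7 kcal/mol at B3LYP/6-31G(d), 29.2 kcal/mol at M06-2X/6-31G(d), 28.0 kcal/mol at M06-2X/def2-TZVP and 25.5 kcal/mol at ωB97M-V/def2-TZVP. We can also take the methods one at a time. Here, set against B3LYP-D3(BJ)/def2-SVP, B3LYP/6-31G(d)//B3LYP-D3(BJ)/def2-SVP moves the barrier, counted from the reactant at its lowest located minimum, by 0.0 kcal/mol, which counts as about the same, both in electronic energy in the gas phase. Then, set against B3LYP-D3(BJ)/def2-SVP, M06-2X/6-31G(d)//B3LYP-D3(BJ)/def2-SVP raises the barrier, counted from the reactant at its lowest located minimum, by 9.6 kcal/mol, both in electronic energy in the gas phase. And finally, set against B3LYP-D3(BJ)/def2-SVP, M06-2X/def2-TZVP//B3LYP-D3(BJ)/def2-SVP raises the barrier, counted from the reactant at its lowest located minimum, by 8.4 kcal/mol, both in electronic energy in the gas phase.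

Where does the step lead? The step carries a -27.3 kcal/mol reaction energy in electronic energy between the minima at the two ends of the path at B3LYP-D3(BJ)/def2-SVP in the gas phase. It also shows a -20.9 kcal/mol reaction energy in electronic energy between the minima at the two ends of the path at ωB97M-V/def2-TZVP//B3LYP-D3(BJ)/def2-SVP in the gas phase.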